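The forecaster had before it the two drawn molecules, the bonds that change, the exo shape of the approach and the method to be used; it had no energy, no distance and no bond order from the calculation. The drawn reaction is `CS[c:2]1o[cH:1][cH:4][cH:8]1.CO/[CH:6]=[CH:3]/C#N>>CO[C@@H:6]1[C@H:1]2O[C@:2](SC)([CH:8]=[CH:4]2)[C@H:3]1C#N`. Partner A is `CS[c:2]1[cH:8][cH:4][cH:1]o1`, which bears C1, C2, C4 and C8, and partner B is `CO/[CH:6]=[CH:3]/C#N`, which bears C3 and C6. Partner A is a five-membered ring with one oxygen atom, and its carbon C2 carries a methylthio group, while C1, on the other side of the ring oxygen, carries a hydrogen. Partner B is an alkene in which C3 bears a cyano group and C6 a methoxy group. Two bonds form, C2-C3 and C1-C6. In the drawn structures C8-C4 rises to a double bond. C3-C6, C2-C8 and C4-C1 drop to single bonds. The reacting atoms close a ring of six atoms at the saddle point, and the product is a bicycle bridged by the oxygen atom.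

From these structures the forecaster reasoned toward a cycloaddition with a push-pull character. It thought that the methylthio group would feed electron density into the ring and, mistakenly, that this would make C2 the more reactive terminus; such a donor makes the far terminus, C1, the more nucleophilic one. The cyano group was thought to make C3 the receptive carbon of the alkene, and the methoxy group was expected to leave C6 rich in electrons, but this too was mistaken: these groups make C6 the receptive carbon and leave C3 rich in electrons. From these mistaken premises the forecaster concluded that C2-C3 would join two well-paired ends and should therefore be the shorter contact at the saddle point. On the same mistaken view, C1-C6 was expected to link two carbons that are both rich in electrons, so it should be the longer contact. The forecaster judged that the extra group on C2 might cost something but that the supposed electronic bias should outweigh it. On the energy, the forecaster argued that the ring of partner A would give up a stabilisation of its own in reacting, so the barrier should come out somewhat above that of a typical activated cycloaddition. The forecaster assumed that the reaction energy would be close to zero, so the saddle point should sit in the middle of the path.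

The geometry comes first. The optimised saddle point has a C2-C3 distance of 2.51 Å at the transition state. The forecast of 2.12 Å for C2-C3 was 0.39 Å too short. The other contact is found with a C1-C6 distance of 1.74 Å. On that second distance, the forecast of 2.62 Å for C1-C6 was 0.88 Å too long. Set side by side, C2-C3 at the transition state, 2.51 Å, is longer than C1-C6, 1.74 Å. For reference, the adduct shows a C2-C3 distance of 1.59 Å at the product end of the path and a C1-C6 distance of 1.58 Å.

The bond orders tell how far each bond has come, and here by bond order is meant the Wiberg bond order in the IAO basis, by charge the IAO charge, at B3LYP-D3(BJ)/def2-SVP. In the calculation C2-C3 has covered 26% of the way to its product bond order at the transition state, and C1-C6 has covered 75% of the way to its product bond order. Along the path C1-C6 changes before C2-C3, and along the path the bonds change in one stage. Inside the ring of partner A the calculation finds a bond order of 1.61 for C8-C4 at the transition state, a bond order of 1.24 for C2-C8 and a bond order of 1.15 for C4-C1. The alkene bond of partner B stands at a bond order of 1.19 for C3-C6. Charge also moves between the two molecules: partner A has given up 0.29 e of charge at the transition state, and partner B has taken up 0.29 e of charge at the transition state. On average the two forming bonds stand at 50% of their change in bond order at the transition state. As to where the saddle point lies on the path, the blind forecast that the transition state would be central holds: this is a central transition state.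

The remaining question is how high the saddle point lies. For the energies, barriers are counted from the separated molecules; unless something else is named they are given in electronic energy, in the gas phase, at M06-2X/def2-TZVP//B3LYP-D3(BJ)/def2-SVP. A breakdown is available at the level of the geometry: the 25.6 kcal/mol of electronic energy to distort partner A, the 26.5 kcal/mol of electronic energy to distort partner B and the electronic interaction energy of -31.4 kcal/mol between them add up to the barrier of 20.7 kcal/mol in electronic energy above the separated molecules at B3LYP-D3(BJ)/def2-SVP in the gas phase. Between the two partners, the electronic distortion energy of partner A at B3LYP-D3(BJ)/def2-SVP in the gas phase, 25.6 kcal/mol, and that of partner B, 26.5 kcal/mol, are about the same. The adduct is reached with a -3.0 kcal/mol reaction energy in electronic energy between the separate, relaxed molecules of the two sides at M06-2X/def2-TZVP//B3LYP-D3(BJ)/def2-SVP in the gas phase. The climb itself is computed as a barrier in electronic energy above the separated molecules at M06-2X/def2-TZVP//B3LYP-D3(BJ)/def2-SVP in the gas phase that comes to 26.2 kcal/mol. The blind forecast of 19.5 kcal/mol for the barrier in electronic energy above the separated molecules at M06-2X/def2-TZVP//B3LYP-D3(BJ)/def2-SVP in the gas phase was 6.7 kcal/mol too low.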